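Which bonds have to be made and broken in the step `C[C:6]#[N+:8][S-:9].COC[CH:5]=[C:3](C)C>>COC[C@@H:5]1[S:9][N:8]=[C:6](C)[C:3]1(C)C`, and what sits at each reacting atom? The step drawn here, read from left to right, is a 1,3-dipolar cycloaddition of a nitrile sulfide to an alkene.

The bonds to be made are C6-C3 and S9-C5: two bonds form, each joining an atom of one molecule to an atom of the other. No bond is broken outright. C6-N8 drops to a double bond, from the triple bond drawn in the reactant, and C3-C5 drops to a single bond, from the double bond drawn in the alkene.

The nitrile sulfide is a chain of three heavy atoms, C6, N8 and S9, and its two ends are the atoms that react. C6 bears a methyl group. N8 carries the formal positive charge. S9 carries the formal negative charge and is bonded to N8 alone.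

In the alkene, C3 bears two methyl groups and no hydrogen. C5 bears one hydrogen and a methoxymethyl group, in which a methylene carbon links C5 to the ether oxygen, and that oxygen carries a methyl group. This group keeps all of its own bonds as drawn.

The drawing pairs the ends in one way: C6 with the dimethyl-bearing C3, and S9 with the hydrogen-bearing C5. The opposite pairing, C6 with C5 and S9 with C3, stands nowhere in the drawn product.

The product has a new five-membered ring of C3, C5, S9, N8 and C6, and both formal charges are gone. In it C3 is bonded to four carbons, C5 is a stereocentre drawn with one configuration, C6 keeps its methyl group beside its double bond to N8, and S9 links C5 to N8.

B3LYP-D3(BJ)/def2-SVP for energies, geometries and harmonic frequencies alike, ideal gases at 298.15 K and 1 atm each; in this class two molecules meet at the saddle point, and barriers count from the separated molecules. Added here are the changes in zero-point energy and thermal enthalpy and the entropy term, which is minus the temperature times the change in entropy. The barrier goes from 7.3 kcal/mol in electronic energy to 21.0 kcal/mol in free energy: by +13.7 kcal/mol. By itself the entropy term is +13.1 kcal/mol: two molecules that moved freely are one unit at the saddle point, and that motion is now vibration. In the 491 reactions counted for this class the median correction is +13.3 kcal/mol, four in five from +12.2 kcal/mol to +14.8 kcal/mol; here it lies inside that range. For a further reaction of the class: its electronic barrier plus 13.3 kcal/mol, margin 1.5 kcal/mol: enough in at least four of five counted reactions. For this reaction the sum is 20.6 kcal/mol, the computed barrier 21.0 kcal/mol: a gap of 0.4 kcal/mol, inside the margin.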